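What does the step `FC(F)(F)S[B:2](SC(F)(F)F)[CH:5]1[CH:8]=[CH:7][CH:4]=[CH:9]1>>FC(F)(F)S[B:2](SC(F)(F)F)[CH:8]1[CH:5]=[CH:9][CH:4]=[CH:7]1` do to its bonds, how high is its barrier, and where does that barrier stand among the steps of its class? Boron B2 carries two trifluoromethylthio groups, each attached through sulfur, and its third bond goes to C5 of a five-membered carbon ring. C5 also bears one hydrogen and is the saturated carbon of that ring. Its two ring neighbours are C8 and C9, each a doubly bonded carbon bearing one hydrogen: C8 is double-bonded to C7, C9 is double-bonded to C4, and a single bond links C7 to C4. The step drawn here, read from left to right, is a [1,5]-sigmatropic shift of a boryl group around a cyclopentadiene ring. The molecules on the two sides of this step are the same, though atoms have changed places: the step is degenerate. The boron atom moves from C5 to the adjacent ring carbon C8: B2-C5 breaks and B2-C8 forms. Around the ring, C8-C7 drops to a single bond and C4-C9 drops to a single bond, while C5-C9 rises to a double bond and C7-C4 rises to a double bond. The product `FC(F)(F)S[B:2](SC(F)(F)F)[CH:8]1[CH:5]=[CH:9][CH:4]=[CH:7]1` has its saturated ring carbon at C8, which now bears B2 and one hydrogen, and C5 is now a doubly bonded carbon bearing one hydrogen. Counted from the reactant at its lowest located minimum: electronic energies, gas phase, geometries from B3LYP-D3(BJ)/def2-SVP throughout. Between M06-2X/def2-TZVP and ωB97M-V/def2-TZVP this step's barrier moves by +1.2 kcal/mol: from 7.8 kcal/mol to 9.0 kcal/mol. In its class 92 steps are computed alike, median move +0.9 kcal/mol; eight of ten are found in the span from +0.1 kcal/mol to +1.4 kcal/mol: this step lies inside that span. For a next step of this class computed alike, add the class's median to its barrier at M06-2X/def2-TZVP and allow 0.8 kcal/mol either way for the barrier at ωB97M-V/def2-TZVP: eight of ten or more of the steps counted came within the allowance. With no median added, this step's two barriers, 7.8 kcal/mol and 9.0 kcal/mol, are 1.2 kcal/mol apart; with the median added the sum reads 8.7 kcal/mol and misses by 0.3 kcal/mol: within the allowance. This step is not among the 92 steps counted.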